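In `CC(C)(C)c1cc[c:1]([N:8]=[N+:2]=[N-:9])[n:3]n1` the azide group sits on C1, bonded through N8, with N2 in the middle of the chain and N9 at its end. The ring nitrogen N3 is bonded directly to C1, so the azide chain and a ring nitrogen stand on neighbouring positions. The tert-butyl group sits on the ring carbon beyond the second ring nitrogen, which is itself bonded to N3. The step as drawn is `CC(C)(C)c1cc[c:1]([N:8]=[N+:2]=[N-:9])[n:3]n1>>CC(C)(C)c1cc[c:1]2[n:8][n:2][n:9][n:3]2n1`. The step drawn here, read from left to right, is an azide-tetrazole ring closure. One bond forms, N3-N9, and no bond breaks. The product carries a five-membered ring fused to the six-membered ring. The two rings share C1 and N3.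

From the structures one would expect the azide chain to bend at N2, from nearly linear toward the angle of the new ring. The forecaster reasoned that the lone pair on N3 should act as the donor toward N9. The forecaster argued that the electron-poor ring should make N9 more electrophilic. The forecaster judged that the barrier would pay for the bending and for a partial disturbance of the six-membered ring. From these costs the forecaster inferred a figure for the barrier, and it reasoned that the forming bond should stay long at the saddle point.

What does the calculation find at the saddle point? Charges are IAO charges and bond orders are Wiberg bond orders in the IAO basis, at B3LYP-D3(BJ)/def2-SVP. The optimised structure, with a single imaginary frequency of 235i cm-1, has N3-N9 at 2.11 Å at the transition state. For comparison, the closed ring has N3-N9 at 1.34 Å at the product end of the path. As to the forming bond, the blind forecast of 2.00 Å for N3-N9 at the transition state was 0.11 Å too short, which counts as a hit. In bond orders, the saddle point shows N3-N9 with a bond order of 0.35. The same structure has C1-N8 with a bond order of 1.17, N2-N9 with a bond order of 2.19 and C1-N3 with a bond order of 1.39. N3-N9 stands at 27% of its change in bond order, and the transition state is early. The path runs in one stage.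

How high is the passage? Energies are given in electronic energy at ωB97M-V/def2-TZVP//B3LYP-D3(BJ)/def2-SVP in the gas phase, unless something else is named, and a barrier is counted from the reactant at its lowest located minimum. The closure costs a barrier of 18.6 kcal/mol in electronic energy above the reactant at its lowest located minimum at ωB97M-V/def2-TZVP//B3LYP-D3(BJ)/def2-SVP in the gas phase. The blind forecast of 21.0 kcal/mol for the barrier in electronic energy above the reactant at its lowest located minimum at ωB97M-V/def2-TZVP//B3LYP-D3(BJ)/def2-SVP in the gas phase was 2.4 kcal/mol too high. The step ends with a reaction energy of -11.7 kcal/mol in electronic energy between the separate, relaxed molecules of the two sides at ωB97M-V/def2-TZVP//B3LYP-D3(BJ)/def2-SVP in the gas phase.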